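`O=c1o[cH:4][cH:5][cH:1][cH:6]1.C1CC1[CH:7]=[CH2:8]>>O=C1O[C@@H:4]2[CH:5]=[CH:1][C@H:6]1[C@@H:7](C1CC1)[CH2:8]2`

`O=c1o[cH:4][cH:5][cH:1][cH:6]1.CNC(=O)[CH:7]=[CH2:8]>>CNC(=O)[C@H:7]1[C@@H:6]2C(=O)O[C@@H:4]([CH:5]=[CH:1]2)[CH2:8]1`

Read from left to right, both reactions drawn here are of one class: each is a Diels-Alder reaction of a 2-pyrone with an alkene.

Both reactions share one diene, the pyrone, a six-membered ring of five carbons and one oxygen with a carbonyl group on the carbon next to that oxygen. The remaining ring carbons run C4, C5, C1, C6: C4 is bonded to the ring oxygen, C6 to the carbonyl carbon, and these two atoms are the ends of the diene. The partner in each case is a terminal alkene, C7-C8, with C8 as its methylene end. In the cyclopropyl member and the methylcarbamoyl member alike, two new bonds form, C6-C7 and C4-C8, and no bond breaks. C7-C8, C6-C1 and C5-C4 each drop to a single bond, and C1-C5 rises to a double bond. The one group that changes stands on C7, an atom that gains a bond: the cyclopropyl member carries a cyclopropyl ring there, bonded through one ring carbon, and the methylcarbamoyl member carries an amide group, bonded through its carbonyl carbon, with a methyl group on the nitrogen. Each product is a bridged bicyclic lactone with C4 and C6 as bridgeheads, joined by three bridges of two atoms each: C5 and C1, the ring oxygen and the carbonyl carbon, and C8 and C7.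

No structure is optimised anew for the other kind of energy: geometries and harmonic frequencies are those of B3LYP-D3(BJ)/def2-SVP; a gap is called only where it is larger than 1.0 kcal/mol; the level and the medium stay the same throughout: B3LYP-D3(BJ)/def2-SVP, in the gas phase; both members' barriers are counted from the separated molecules; for the free energies every molecule counts as an ideal gas at 1 atm and 298.15 K; at the saddle point the two molecules move as one: of two molecules' translation and rotation only one molecule's is left, and the free energy counts that loss where the electronic energy does not. For the cyclopropyl member the barrier in electronic energy is 16.4 kcal/mol, for the methylcarbamoyl member it is 11.1 kcal/mol, a gap of 5.3 kcal/mol with the methylcarbamoyl member as the lower. The cyclopropyl member's barrier stands at 31.0 kcal/mol and the methylcarbamoyl member's at 26.2 kcal/mol in free energy; between the two lies a gap of 4.8 kcal/mol, the methylcarbamoyl member being the lower. The barriers move by +14.6 kcal/mol for the cyclopropyl member and by +15.1 kcal/mol for the methylcarbamoyl member between electronic energy and free energy: the gap (the methylcarbamoyl member's barrier less the cyclopropyl member's) goes from -5.3 kcal/mol to -4.8 kcal/mol and so moves by 0.5 kcal/mol. With 178 pairs of 125 reactions of this class counted, barriers move by 15.0 kcal/mol in the median, gaps by 0.4 kcal/mol, each taken without its sign; in eight of ten pairs the gap moves by 0.7 kcal/mol at most; where the gap is called in electronic energy, in 128 pairs, the order holds in free energy in 116, turns in 1 and is too close to call in 11; the count takes in this pair too. For a further pair of this class, the estimate of the gap in free energy is the gap in electronic energy, to within 0.7 kcal/mol in eight cases of ten; the barriers themselves move at least twice as far: 15.0 kcal/mol in the median against 0.4 kcal/mol; how true the harmonic treatment is lies outside these numbers. The gap of this pair moves by 0.5 kcal/mol, which lies within the 0.7 kcal/mol that covers eight cases of ten; the methylcarbamoyl member has the lower barrier in electronic energy and in free energy alike: the order holds.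

How often such an estimate holds was counted on some computed cases of the class; for further cases it may hold less often.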